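The ring in which the bonds change has to be read from the reaction as drawn, `C1CC1[N+:9](=[CH2:2])[O-:6].N#CC[C:5]#[CH:1]>>N#CC[C:5]1=[CH:1][CH2:2][N:9](C2CC2)[O:6]1`: at the saddle point the reacting atoms C1, C2, N9, O6 and C5 form a ring of five atoms. The step drawn here, read from left to right, is a 1,3-dipolar cycloaddition of a nitrone to an alkyne. What must change in that ring? Two bonds form, C2-C1 and O6-C5. C2-N9 drops to a single bond. C1-C5, a triple bond in `[CH:1]#[C:5]CC#N`, is a double bond in `N#CC[C:5]1=[CH:1][CH2:2][N:9](C2CC2)[O:6]1`. The cyclopropyl ring stays on N9 from start to end, and the methylene group with the cyano group stays on C5.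

Before any barrier can be trusted, a sceptic has to know where its geometry came from. The saddle point and the minima on both sides were optimised at B3LYP-D3(BJ)/def2-SVP, and every other level here is a single point on those geometries. The setting, unless another is named: electronic energy, B3LYP-D3(BJ)/def2-SVP, the gas phase, with a barrier measured from the separated molecules. How high is the barrier on that surface, and how far does the number differ from level to level? The optimised saddle point carries a 5.4 kcal/mol barrier at B3LYP-D3(BJ)/def2-SVP in the gas phase, in electronic energy, above the separated molecules. What comes back from the single points? The calculation returns a 10.0 kcal/mol barrier at M06-2X/6-311+G(d,p)//B3LYP-D3(BJ)/def2-SVP in the gas phase, in electronic energy, above the separated molecules. Changing the basis set brings an 11.5 kcal/mol barrier at M06-2X/def2-TZVP//B3LYP-D3(BJ)/def2-SVP in the gas phase, in electronic energy, above the separated molecules. The next single point gives a 7.7 kcal/mol barrier at PBE0-D3(BJ)/def2-TZVP//B3LYP-D3(BJ)/def2-SVP in the gas phase, in electronic energy, above the separated molecules. Another one yields a 10.3 kcal/mol barrier at ωB97M-V/def2-TZVP//B3LYP-D3(BJ)/def2-SVP in the gas phase, in electronic energy, above the separated molecules. The remaining one gives a 10.9 kcal/mol barrier at ωB97X-D/6-311+G(d,p)//B3LYP-D3(BJ)/def2-SVP in the gas phase, in electronic energy, above the separated molecules.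

Now the reaction energies, in the same sequence of levels. For the minima as optimised, the count starts with a reaction energy of -54.0 kcal/mol at B3LYP-D3(BJ)/def2-SVP in the gas phase, in electronic energy, between the separate, relaxed molecules of the two sides. Next comes a reaction energy of -53.7 kcal/mol at M06-2X/6-311+G(d,p)//B3LYP-D3(BJ)/def2-SVP in the gas phase, in electronic energy, between the separate, relaxed molecules of the two sides. Changing the basis set brings a reaction energy of -52.7 kcal/mol at M06-2X/def2-TZVP//B3LYP-D3(BJ)/def2-SVP in the gas phase, in electronic energy, between the separate, relaxed molecules of the two sides. The following single point yields a reaction energy of -57.2 kcal/mol at PBE0-D3(BJ)/def2-TZVP//B3LYP-D3(BJ)/def2-SVP in the gas phase, in electronic energy, between the separate, relaxed molecules of the two sides. After it stands a reaction energy of -55.4 kcal/mol at ωB97M-V/def2-TZVP//B3LYP-D3(BJ)/def2-SVP in the gas phase, in electronic energy, between the separate, relaxed molecules of the two sides. The sequence closes with a reaction energy of -53.8 kcal/mol at ωB97X-D/6-311+G(d,p)//B3LYP-D3(BJ)/def2-SVP in the gas phase, in electronic energy, between the separate, relaxed molecules of the two sides.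

One question remains for the barrier: what separates each single point from the level of the geometry, taken in that same sequence? For the opening pair of single points, with B3LYP-D3(BJ)/def2-SVP as the reference, M06-2X/6-311+G(d,p)//B3LYP-D3(BJ)/def2-SVP gives a barrier, counted from the separated molecules, that is 4.6 kcal/mol higher, in electronic energy in the gas phase. Beside it, with B3LYP-D3(BJ)/def2-SVP as the reference, M06-2X/def2-TZVP//B3LYP-D3(BJ)/def2-SVP gives a barrier, counted from the separated molecules, that is 6.1 kcal/mol higher, in electronic energy in the gas phase. Turning to the next name, with B3LYP-D3(BJ)/def2-SVP as the reference, PBE0-D3(BJ)/def2-TZVP//B3LYP-D3(BJ)/def2-SVP gives a barrier, counted from the separated molecules, that is 2.3 kcal/mol higher, in electronic energy in the gas phase. The sequence goes on: with B3LYP-D3(BJ)/def2-SVP as the reference, ωB97M-V/def2-TZVP//B3LYP-D3(BJ)/def2-SVP gives a barrier, counted from the separated molecules, that is 4.9 kcal/mol higher, in electronic energy in the gas phase. And for the remaining single point, with B3LYP-D3(BJ)/def2-SVP as the reference, ωB97X-D/6-311+G(d,p)//B3LYP-D3(BJ)/def2-SVP gives a barrier, counted from the separated molecules, that is 5.5 kcal/mol higher, in electronic energy in the gas phase.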